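In `C[Si-:7](C)[S@@H+:6]CCc1c(F)c(F)c(F)c(F)c1F>>C[SiH:7](C)[S:6]CCc1c(F)c(F)c(F)c(F)c1F`, the reacting atoms are a silicon and a sulfur bonded to each other. Si7 bears two methyl groups and has three bonds in all, with a formal negative charge. S6 bears a formal positive charge and three substituents: Si7, the hydrogen H6 and a chain of two methylene groups. One methylene group of that chain is bonded to S6, the other to a benzene ring whose five remaining positions each hold a fluorine atom. Two of the fluorine atoms stand on the ring carbons next to the point of attachment. The two opposite formal charges sit on neighbouring atoms, and the molecule as a whole is neutral.

As drawn, from left to right, this step is a shift of a hydrogen from sulfur to silicon in the Lewis adduct of a silylene with a single thiol molecule, the second half of the insertion into the S-H bond, computed in the gas phase.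

Each side of the arrow holds one molecule with the same atoms. H6 is the atom that changes partner: the S6-H6 bond breaks and the Si7-H6 bond forms in the same step. In the product, Si7 bears four substituents, the new one being the former H6, and S6 bears two, Si7 and the methylene carbon of the chain. Neither reacting atom carries a formal charge in the product.

In the steps of this class one molecule passes through the saddle point; either barrier is a height above the reactant at its lowest located minimum; energies, harmonic frequencies and geometries are from B3LYP-D3(BJ)/def2-SVP, the gas ideal, 1 atm, 298.15 K. Three terms lead from the electronic barrier to the free energy of activation: zero-point energy, thermal enthalpy, and minus the temperature times the entropy, each as a change. For this step the calculation gives 9.1 kcal/mol in electronic energy and 6.6 kcal/mol in free energy: its correction is -2.5 kcal/mol. The entropy term alone comes to -0.1 kcal/mol: a single molecule keeps its translation and nearly all its rotation on the way to the saddle point. The corrections of 141 counted steps of the class have a median of -2.2 kcal/mol; four fifths lie from -2.8 kcal/mol to -1.7 kcal/mol; the step told here lies inside that range. A margin of 0.6 kcal/mol around the electronic barrier less 2.2 kcal/mol took in at least four in five of these steps: keep it for a further step. 9.1 kcal/mol less 2.2 kcal/mol leaves 6.9 kcal/mol; computed: 6.6 kcal/mol; the gap, 0.3 kcal/mol, lies inside the margin.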